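`[CH2:5]=[N+:6]=[N-:2].COB(OC)[C:9]#[CH:4]`

One of the two hydrogens on C5 of `C=[N+]=[N-]` is replaced by a methoxycarbonyl group, giving `COC(=O)C=[N+]=[N-]`; the alkyne partner in both reactions is `C#CB(OC)OC`. The parent reaction is `[CH2:5]=[N+:6]=[N-:2].COB(OC)[C:9]#[CH:4]>>COB(OC)[C:9]1=[CH:4][CH2:5][N:6]=[N:2]1`. C5 bonds to C4, N2 bonds to C9, the carbon that bears boron, and a ring of five atoms closes. The new group stands directly on an atom that gains a bond. How high is the barrier with this group in place? Which of the two new bonds has come further at the transition state, and is it still the bond at the substituted carbon? How evenly do the two bonds change, and where does each step end?

Throughout, energies are given in electronic energy at ωB97M-V/def2-TZVP//B3LYP-D3(BJ)/def2-SVP in the gas phase, unless something else is named, and a barrier is counted from the complex of the two partners. In the calculation, from the hydrogen member to the methoxycarbonyl member the barrier in electronic energy above the complex of the two partners at ωB97M-V/def2-TZVP//B3LYP-D3(BJ)/def2-SVP in the gas phase goes up by 5.5 kcal/mol, from 16.0 kcal/mol to 21.5 kcal/mol.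

Next come the two new bonds at each transition state. The bond orders are of Wiberg's kind, in the IAO basis, at B3LYP-D3(BJ)/def2-SVP. The group stands on C5. The bond to ask about now is C5-C4, which joins that carbon to the terminal alkyne carbon. At the transition state of the hydrogen member, C5-C4 is further along than N2-C9, and at the transition state of the methoxycarbonyl member, C5-C4 is further along than N2-C9. Placed side by side, the two members are about the same in the mean share of their change in bond order that the two forming bonds have made and the share of its change in bond order that C5-C4 has made, all at the transition state. N2-C9 stands at the other end of the diazo unit, two bonds from C5, and joins N2 to the carbon that bears boron. Here N2-C9 has covered 17% of the way to its product bond order at the transition state of the hydrogen member, while N2-C9 has covered 22% of the way to its product bond order at the transition state of the methoxycarbonyl member.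

Evenness of change is the next quantity: the synchronicity at the transition state of the methoxycarbonyl member, 0.74, is larger than that at the transition state of the hydrogen member, 0.66. Where does the saddle point lie on the path? In the calculation, the transition state is early in both members.

Each step ends in a ring with boron on C9: `COB(OC)C1=CCN=N1` and `COB(OC)C1=C[C@@H](C(=O)OC)N=N1`. For these two ends, the reaction energy in electronic energy between the minima at the two ends of the path at ωB97M-V/def2-TZVP//B3LYP-D3(BJ)/def2-SVP in the gas phase for the hydrogen member, -48.3 kcal/mol, is lower than that for the methoxycarbonyl member, -36.7 kcal/mol.

The method that supplied the geometries gives barriers of its own. Its value for the parent reaction is a barrier for the hydrogen member of 13.2 kcal/mol in electronic energy above the complex of the two partners at B3LYP-D3(BJ)/def2-SVP in the gas phase. Beside it stands a barrier for the methoxycarbonyl member of 19.4 kcal/mol in electronic energy above the complex of the two partners at B3LYP-D3(BJ)/def2-SVP in the gas phase.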